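In `O=c1o[cH:4][c:6](C(F)(F)F)[cH:1][cH:7]1.CS[C:5]#[CH:2]>>CS[C:5]1=[CH:2][C@@H:4]2OC(=O)[C@H:7]1[CH:1]=[C:6]2C(F)(F)F`, two bonds have to be made, C7-C5 and C4-C2, and what has to be given up is multiple bonding at C5-C2, C7-C1 and C6-C4. As drawn, from left to right, this step is a Diels-Alder reaction of a 2-pyrone with an alkyne.

What is the first molecule? The pyrone `O=c1o[cH:4][c:6](C(F)(F)F)[cH:1][cH:7]1` is a six-membered ring of five carbons and one oxygen. Its unlabelled carbonyl carbon stands between the ring oxygen and C7, and C4 is bonded to the ring oxygen on the other side. As drawn, the ring has double bonds at C6-C4 and C7-C1, with a single bond at C1-C6 between them. C4, C1 and C7 each bear one hydrogen, and C6 bears the trifluoromethyl group.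

And the second molecule? In `CS[C:5]#[CH:2]`, C5-C2 is a carbon-carbon triple bond at the end of a chain. C5 bears the methylthio group through sulfur, and C2 bears one hydrogen.

Which end meets which? C4 and C7 stand opposite each other across the ring. C5, the carbon with the sulfur, bonds to C7, the neighbour of the carbonyl carbon. C2, the carbon with the hydrogen, bonds to C4, the neighbour of the ring oxygen and of the carbon with the trifluoromethyl group.

What becomes of the multiple bonds? C5-C2 drops to a double bond. C7-C1 drops to a single bond, C6-C4 drops to a single bond, and C1-C6 rises to a double bond.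

What is new in the product? In `CS[C:5]1=[CH:2][C@@H:4]2OC(=O)[C@H:7]1[CH:1]=[C:6]2C(F)(F)F`, a new six-membered carbon ring runs through C4, C2, C5, C7, C1 and C6, and the ring oxygen and carbonyl carbon now form a lactone bridge spanning C4 and C7.

Counted from the separated molecules: electronic energies, gas phase, geometries from B3LYP-D3(BJ)/def2-SVP throughout. +2.9 kcal/mol: by so much this step's barrier moves from B3LYP-D3(BJ)/def2-SVP, 14.0 kcal/mol, to B3LYP-D3(BJ)/def2-TZVP, 16.9 kcal/mol. Of its class 163 steps are computed alike: for them that move has a median of +3.7 kcal/mol, and eight of ten lie between +2.9 kcal/mol and +4.6 kcal/mol: this step lies at the lower edge of that span. For a next step of this class computed alike: add the class's median to the barrier at B3LYP-D3(BJ)/def2-SVP and allow for 0.9 kcal/mol: in eight of ten or more of these steps the sum lay that near the barrier at B3LYP-D3(BJ)/def2-TZVP. This step's own sum, 17.7 kcal/mol, misses its barrier at B3LYP-D3(BJ)/def2-TZVP by 0.8 kcal/mol: within the allowance; without the median added the miss is 2.9 kcal/mol; this step is one of the 163 steps counted.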